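`C[C@H:3]([OH:2])[C:8](O)(O)[NH:4]O`

The drawing puts a hydroxyl group on C3 and, on the neighbouring carbon C8, a nitrogen that itself carries a hydroxyl group: `C[C@H:3]([OH:2])[C:8](O)(O)[NH:4]O>>C[C@@H:3]([NH:4]O)[C:8](O)(O)[OH:2]`.

A carbon-nitrogen bond forms, a carbon-oxygen bond forms, a carbon-nitrogen bond breaks and a carbon-oxygen bond breaks: this step and the other members of its class, steps that start from one molecule, taken from two public data sets and computed anew, share this pattern of bonds.

Of a structure only the changing bonds, and which of them have an atom in common, decide on membership; 10 non-hydrogen atoms is the largest member's size.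

The reactant, `C[C@H:3]([OH:2])[C:8](O)(O)[NH:4]O`, is a three-carbon chain with no charge drawn on any atom. C3, the middle carbon, carries a methyl group, one hydrogen and the hydroxyl oxygen O2, and it is a stereocentre. C8, at the end of the chain, has no hydrogen: it is bonded to C3, to N4 and to two hydroxyl groups of its own. N4 carries one hydrogen and a hydroxyl group, which gives this nitrogen an oxygen neighbour beside C8. O2 and N4 therefore start out on neighbouring carbons, each bonded to one of the two reacting carbons. In this step C3-O2 breaks and C3-N4 forms at the middle carbon, while C8-N4 breaks and C8-O2 forms at the end carbon. At the saddle point the reacting atoms C3, O2, C8 and N4 form a ring of four atoms. The product, `C[C@@H:3]([NH:4]O)[C:8](O)(O)[OH:2]`, has the new bond from C3 to N4 and the new bond from C8 to O2, which leaves C8 bearing three hydroxyl groups. As drawn, the configuration at C3 is inverted.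

On geometries from B3LYP-D3(BJ)/def2-SVP throughout: electronic energies in the gas phase, with barriers from the minimum at the reactant end of the path.

Between M06-2X/def2-TZVP and ωB97M-V/def2-TZVP this step's barrier moves by -3.8 kcal/mol: from 89.1 kcal/mol to 85.3 kcal/mol.

Among the 107 steps of its class computed alike the median move is -2.1 kcal/mol; between -3.6 kcal/mol and -0.8 kcal/mol lie eight of ten: this step lies under the lower end of that span.

For a next step of this class computed alike, add the class's median to its barrier at M06-2X/def2-TZVP and allow 1.5 kcal/mol either way for the barrier at ωB97M-V/def2-TZVP: the sum lay that near in eight of ten or more of the steps counted.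

3.8 kcal/mol is this step's miss with nothing added, 1.7 kcal/mol its miss with the median added (89.1 kcal/mol gives 87.0 kcal/mol, against 85.3 kcal/mol at ωB97M-V/def2-TZVP); the second is outside the allowance.

This step is one of the 107 steps counted.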